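Question: for the step `CC(C)(C)O[C:9]1=[CH:7][C:4](=O)[C@@H:6]1C#N>>CC(C)(C)O/[C:9]([CH:7]=[C:4]=O)=[CH:6]\C#N`, how high is the barrier, how long is C4-C6 at the transition state, and where along the path does that transition state stand?

The forecaster thought that the groups around the ring should help. The step drawn here, read from left to right, is an electrocyclic ring opening of a cyclobutenone to a vinylketene.

The drawn reactant `CC(C)(C)O[C:9]1=[CH:7][C:4](=O)[C@@H:6]1C#N` has a four-membered ring. Going round it, C9 carries the tert-butoxy group through its oxygen and is double-bonded to C7, C7 carries one hydrogen and is joined to the carbonyl carbon C4, and C4 is joined to C6, which carries the cyano group and one hydrogen and closes the ring to C9. Reading across to `CC(C)(C)O/[C:9]([CH:7]=[C:4]=O)=[CH:6]\C#N`, C4-C6 breaks. C7-C9 drops to a single bond. C9-C6 rises to a double bond, and so does C4-C7. The product is an open chain: C6 is joined to C9, C9 to C7 and C7 to C4, with the oxygen on C4 as the ketene end and the cyano group on C6. The tert-butoxy group and the cyano group change none of their own bonds in the drawn step.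

The forecaster reasoned that the tert-butoxy group on C9 would act as a strong lone-pair donor. It expected that group to feed density into the ring double bond of the reactant. It also expected that group to stabilise developing positive character on C9 at the transition state. The cyano group on C6 should act as a pi-acceptor and should stabilise developing negative or radical character at C6 as the bond breaks. The carbonyl at C4 was thought to weaken the adjacent ring bond through its ability to become a ketene. The forecaster concluded that this push-pull pattern would stabilise the transition state from both ends, and it reasoned that the barrier would lie somewhat below that of an unsubstituted cyclobutenone. C4-C6 should be stretched at the transition state, and the forecaster judged that the transition state would be central, with the bond roughly midway between its reactant length and complete separation.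

Now the calculation, beginning with the bond that breaks. The optimised ring has a C4-C6 distance of 1.61 Å at the reactant end of the path, and the saddle point has a C4-C6 distance of 2.16 Å at the transition state. The forecast of 2.12 Å for C4-C6 was 0.04 Å too short, which counts as a hit.

Next comes the shape of the climb. The path has a single stage. Energies are given in electronic energy at ωB97M-V/def2-TZVP//B3LYP-D3(BJ)/def2-SVP in the gas phase, unless something else is named, and a barrier is counted from the minimum at the reactant end of the path. On the geometries optimised at B3LYP-D3(BJ)/def2-SVP, the saddle point's and those of the minima on both sides, the barrier in electronic energy above the minimum at the reactant end of the path in the gas phase comes to 16.5 kcal/mol at B3LYP-D3(BJ)/def2-SVP, 16.6 kcal/mol at B3LYP-D3(BJ)/6-31G(d), 15.3 kcal/mol at B3LYP-D3(BJ)/def2-TZVP, 21.0 kcal/mol at ωB97X-D/def2-TZVP and 20.6 kcal/mol at ωB97M-V/def2-TZVP. The blind forecast of 26.0 kcal/mol for the barrier in electronic energy above the minimum at the reactant end of the path at ωB97M-V/def2-TZVP//B3LYP-D3(BJ)/def2-SVP in the gas phase was 5.4 kcal/mol too high.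

Two solvents remain to be looked at, each with its continuum models. For the polar medium, going from the gas phase to the SMD (solvation model based on density) continuum model of acetonitrile at B3LYP-D3(BJ)/def2-SVP, in electronic energy, moves the barrier, counted from the minimum at the reactant end of the path, by 0.7 kcal/mol, which counts as about the same. The same question for the other medium has this answer: going from the gas phase to the SMD (solvation model based on density) continuum model of toluene at B3LYP-D3(BJ)/def2-SVP, in electronic energy, moves the barrier, counted from the minimum at the reactant end of the path, by 0.8 kcal/mol, which counts as about the same. Comparing the vinylketene with the ring, the calculation arrives at a reaction energy in electronic energy between the minima at the two ends of the path at ωB97M-V/def2-TZVP//B3LYP-D3(BJ)/def2-SVP in the gas phase that comes to 2.0 kcal/mol.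

How far have the bonds travelled at the saddle point? The bond orders are of Wiberg's kind, in the IAO basis and the charges are IAO charges, at B3LYP-D3(BJ)/def2-SVP. The two carbons of the breaking bond come first. The cyano-bearing carbon goes from a charge of -0.21 e on C6 at the reactant end of the path to a charge of -0.33 e on C6 at the transition state. The carbonyl carbon goes from a charge of 0.38 e on C4 at the reactant end of the path to a charge of 0.42 e on C4 at the transition state. Among the bonds, the saddle point has C4-C6 with a bond order of 0.36, alongside C4-C7 with a bond order of 1.36. The remaining pair stands as C9-C6 with a bond order of 1.18 and C7-C9 with a bond order of 1.31. For the bond that breaks, C4-C6 has made 61% of its change in bond order. The blind forecast that the transition state would be central does not hold: the transition state is late.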